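`CC(C)[N:1]=[C:9]=O.O=[CH2:6]`

Take the ring of four reacting atoms at the saddle point, N1, C9, C6 and H6, and read it from the reaction as drawn: `CC(C)[N:1]=[C:9]=O.O=[CH2:6]>>CC(C)[NH:1][C:9](=O)[CH:6]=O`. This step is classed by the bonds that change in it: a carbon-carbon bond forms, a hydrogen-nitrogen bond forms, a carbon-hydrogen bond breaks and a carbon-nitrogen double bond becomes a single bond; the other members are steps that start from two molecules, taken from a public data set and computed anew, that share this pattern. Of a structure only the changing bonds, and which of them have an atom in common, decide on membership; 10 non-hydrogen atoms is the largest member's size. What are the two molecules? The one on the left is isopropyl isocyanate: N1 bears the isopropyl group and a double bond to C9, and C9 bears a double bond to oxygen as well. Its partner is formaldehyde, whose carbon C6 has a double bond to oxygen and two hydrogens, of which H6 is the one that moves. Which bonds change at the carbon atoms? C6-H6 breaks and C9-C6 forms. And at the nitrogen? N1-H6 forms, and N1-C9 drops to a single bond. What is new in the product, `CC(C)[NH:1][C:9](=O)[CH:6]=O`? The new bond joins two carbonyl carbons. C9 is now an amide carbon, bearing N1, its oxygen and C6. C6 is now an aldehyde carbon with one hydrogen left, and N1 now bears the isopropyl group, the former H6 and C9. In this class two molecules meet at the saddle point; its barriers here are measured from the separated molecules, at B3LYP-D3(BJ)/def2-SVP, gas phase, on that level's own geometries and harmonic frequencies. At absolute zero the vibrations still hold energy, the zero-point energy; its change up to the saddle point corrects the electronic barrier. With zero-point energy the barrier of this step reads 62.7 kcal/mol, in electronic energy 64.9 kcal/mol: they differ by the correction, -2.2 kcal/mol. 75 of this class's steps give a median correction of -1.8 kcal/mol; their middle four fifths span -2.5 kcal/mol to -0.5 kcal/mol; the step told here lies inside that range. For a further step of the class: its electronic barrier less 1.8 kcal/mol, margin 1.3 kcal/mol: enough in at least four of five counted steps. What the median correction gives here, 63.1 kcal/mol, misses the computed 62.7 kcal/mol by 0.4 kcal/mol: inside the margin.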